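`CC1(N2CCC3(C[CH2:6][N:4]([C:2](=[O:7])[CH:5]4[CH2:3]COCC4)[CH2:1][C@H]3CCCC)CC2)CCN(C(=O)c2c(ncnc2C)C)CC1`

Rings first. A central piperidine shares its spiro carbon with a second piperidine, and the nitrogen of that second ring is bonded to a methyl-bearing carbon of a third piperidine, whose own nitrogen carries a carbonyl attached to a dimethylpyrimidine. Back on the central ring, a butyl chain sits on the carbon beside the spiro centre, and the ring nitrogen N4 carries a carbonyl, C2 and O7, attached to C5 of a tetrahydropyran. Here is the whole thing: `CC1(N2CCC3(C[CH2:6][N:4]([C:2](=[O:7])[CH:5]4[CH2:3]COCC4)[CH2:1][C@H]3CCCC)CC2)CCN(C(=O)c2c(ncnc2C)C)CC1` The moving part is C2-N4, the link between that carbonyl carbon and the central ring. The step is a rotation around the carbon-nitrogen bond of a tertiary amide.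

Working from the drawing, the kind of step and a note on the starting form, with no number in hand, the forecaster treated this as ordinary amide resonance broken by a twist, with the nitrogen lone pair swinging into the carbonyl plane at the transition state, the nitrogen going pyramidal and the conjugation lost. In the gas phase nothing surrounded the polar planar amide to support it, so the forecaster judged the barrier moderate rather than high. The branched acyl carbon C5, carrying the tetrahydropyran, seemed to crowd whichever ring methylene sat opposite the oxygen, and twisting would relieve part of that strain, taking the barrier a little below that of a simple acetyl piperidine. The two rotamers differed only in which methylene, C1 or C6, faced O7, and the real difference lay one bond further out, so they looked nearly equal in energy. The butyl branch beside C1 made that side slightly more hindered, which argued for placing it near the oxygen, but the forecaster allowed that remote conformational effects added noise and settled on a small positive gap. For the axis, the forecaster had the carbon-nitrogen bond stretching from a normal amide length to near a single-bond value.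

A neural network potential named OrbMol v2 yielded both energies and geometries. Now the calculation, atom by atom. The side of O7 is held by C6 at the start and by C1 at the end. At the start the torsion O7-C2-N4-C1 is about -170°, at the transition state 58°, at the end about 0°, and the torsion O7-C2-N4-C6 is about 0° at the start, -64° at the saddle point and about 175° at the end. At the saddle point C6 and C1 straddle the carbonyl plane and lean toward O7. C2-N4 comes to 1.44 Å at the saddle point, against 1.36 Å at the start and 1.36 Å at the end. The guess for the axis at the saddle point, 1.45 Å, lay 0.01 Å too long. The angle sum at N4 reads about 330° in the transition state, against 359° at the start and 360° at the end. OrbMol v2 imitates ωB97M-V with def2-TZVPD. At the start C2-O7 is 1.22 Å, at the transition state 1.20 Å, at the end 1.23 Å. A turn about C2-C5 comes with the motion, and the dihedral angle N4-C2-C5-C3 reads -60° in the transition structure, against about -165° at the start and about 70° at the end. Counting starts at the first minimum, with gas-phase electronic energy. The calculation returns a barrier of 14.8 kcal/mol. The barrier belongs to a single starting conformer. The step ends 3.2 kcal/mol above its start, and the profile also gives a barrier of 11.6 kcal/mol for the way back. The guess for the barrier, 14.5 kcal/mol, ended up 0.3 kcal/mol too low. The guess for the end minus the start, 0.2 kcal/mol, ended up 3.0 kcal/mol too low. Just one of the two ways over the top was followed.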